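The bonds to be made and broken carry their atom labels in `CC(C)(C)Oc1cc[c:4](-[c:9]2[n:8][o:3][c:6](=O)[o:2]2)o1>>CC(C)(C)Oc1cc[c:4]([N:8]=[C:9]=[O:2])o1.O=[C:6]=[O:3]`: C4-N8 forms, while C4-C9, N8-O3 and C6-O2 break. As drawn, from left to right, this step is a loss of carbon dioxide from a dioxazolone to an isocyanate (the Lossen type). The reactant `CC(C)(C)Oc1cc[c:4](-[c:9]2[n:8][o:3][c:6](=O)[o:2]2)o1` consists of two rings joined by the single bond C4-C9. One is a furan ring of five atoms, four carbons and one oxygen. The other is the dioxazolone ring, also of five atoms, which runs from C9 to N8, O3, C6 and O2 and back to C9. In this ring C6 is the carbonyl carbon: it is bonded to O3 and O2 and bears an unlabelled exocyclic oxygen. C9 is bonded to N8 and O2 and bears the furan ring through C4. N8 has C9 and O3 as its two neighbours, and no atom of the dioxazolone ring carries hydrogen. On the furan side, C4 is a ring carbon next to the furan oxygen. The other ring carbon next to that oxygen bears the tert-butoxy group, an oxygen linked to a carbon with three methyl groups. This group thus stands across the furan oxygen from C4, and none of its bonds changes in the step. The two remaining furan carbons each carry one hydrogen.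

Read from left to right, the drawn change cuts the dioxazolone ring into two pieces. N8-O3 and C6-O2 break, so that N8, C9 and O2 stay in one piece, while O3 and C6 stay in the other with the exocyclic oxygen. C4-C9 breaks and C4-N8 forms, so the furan ring changes its point of attachment from the carbon C9 to the nitrogen N8. The product `CC(C)(C)Oc1cc[c:4]([N:8]=[C:9]=[O:2])o1` has the chain C4, N8, C9, O2, with the furan ring and its tert-butoxy group intact. In this chain C9-O2 rises to a double bond, and C9 has a double bond to each of its two neighbours. The second product is `O=[C:6]=[O:3]`, in which O3-C6 rises to a double bond. One molecule goes in and two come out.

A bond's progress is the share made of its change in Wiberg bond order from end to end of the path; the energies, electronic, in the gas phase, at B3LYP-D3(BJ)/def2-SVP, count from the minimum at the reactant end of the path. 36.9 kcal/mol up to the saddle point, -46.2 kcal/mol from end to end of the path. The saddle point in numbers: C4-N8 2.05 Å (bond order 0.27), C4-C9 1.47 Å (bond order 0.92), N8-O3 1.99 Å (bond order 0.33) and C6-O2 1.82 Å (bond order 0.40). 41%: so far, on the mean, the four forming and breaking bonds have come at the saddle point; over 65 steps of the class, computed alike, the median is 45%, and the middle eight tenths run from 44% to 46%: this step lies under the lower end of that span. Halved at the median of their reaction energies, -46.0 kcal/mol, these steps show a median of 45% at the saddle points of the more downhill half and of 46% in the other half: within a point of each other: in this class the two halves do not part; this step is of the more downhill half. Beside two other classes computed alike, from the most downhill on, each with its median reaction energy and the median of how far the bonds have come at its saddle points: this step's own class, 65 steps: -46.0 kcal/mol, 45%; 43 steps of the kind a retro-Diels-Alder loss of an alkene from a bicyclooctadiene to an arene: -10.3 kcal/mol, 50%; 409 steps of the kind a retro-hetero-Diels-Alder loss of carbon dioxide from a 3,6-dihydro-2-pyranone to a diene: -0.4 kcal/mol, 53%. A next step of this step's class has one point to allow for around the class's median: eight of ten or more of its steps keep within that.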